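The question: how high is the barrier of the step `O=[S@:4](C(F)F)[O:9][CH2:7][C:8]#[CH:1]>>O=[S@@:4](C(F)F)([CH:1]=[C:8]=[CH2:7])=[O:9]`, and which numbers can be quoted for that one saddle point?

The bond C1-S4 has to form and the bond C7-O9 has to break. In the reactant, S4 carries the difluoromethyl group, a doubly bonded oxygen and O9, and O9 links it to the methylene carbon C7. C7 is joined to the alkyne carbon C8, and C8 is triply bonded to the terminal carbon C1. In the product, S4 sits on C1 and holds O9 as its second doubly bonded oxygen, while C1, C8 and C7 make up an allene chain that ends in a methylene group. As drawn, C8-C7 rises to a double bond and O9-S4 rises to a double bond. The reacting atoms S4, O9, C7, C8 and C1 form a ring of five atoms at the transition state. As drawn, from left to right, this step is a [2,3] rearrangement of a propargyl sulfinate to an allenyl sulfone.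

How high does the saddle point stand? How does that figure respond when other levels of theory are applied to the same structures? How does it respond to a surrounding solvent? And where does the step end in energy?

To fix the terms, read every energy as electronic energy at ωB97M-V/def2-TZVP on geometries from B3LYP-D3(BJ)/def2-SVP in the gas phase unless the sentence names something else, and every barrier as measured from the reactant at its lowest located minimum. On that footing the step has a barrier of 31.5 kcal/mol in electronic energy above the reactant at its lowest located minimum at ωB97M-V/def2-TZVP//B3LYP-D3(BJ)/def2-SVP in the gas phase.

The same saddle point can now be taken through other levels of theory: keeping the structures of the saddle point and of the minima on both sides as B3LYP-D3(BJ)/def2-SVP gave them, the barrier in electronic energy above the reactant at its lowest located minimum in the gas phase is 36.7 kcal/mol at B3LYP-D3(BJ)/def2-SVP, 40.3 kcal/mol at M06-2X/6-311+G(d,p), 32.5 kcal/mol at PBE0-D3(BJ)/def2-SVP and 31.5 kcal/mol at ωB97M-V/def2-TZVP. The level that supplied the geometries serves as the reference for the next two figures. Set against B3LYP-D3(BJ)/def2-SVP, M06-2X/6-311+G(d,p)//B3LYP-D3(BJ)/def2-SVP raises the barrier, counted from the reactant at its lowest located minimum, by 3.6 kcal/mol, both in electronic energy in the gas phase. Next, set against B3LYP-D3(BJ)/def2-SVP, PBE0-D3(BJ)/def2-SVP//B3LYP-D3(BJ)/def2-SVP lowers the barrier, counted from the reactant at its lowest located minimum, by 4.2 kcal/mol, both in electronic energy in the gas phase.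

The last variation keeps the level of the geometries and surrounds the molecule with a continuum, for two solvents in two models each. Going from the gas phase to a conductor-like polarizable continuum model of acetonitrile at B3LYP-D3(BJ)/def2-SVP, in electronic energy, lowers the barrier, counted from the reactant at its lowest located minimum, by 2.4 kcal/mol, and going from the gas phase to the SMD (solvation model based on density) continuum model of acetonitrile at B3LYP-D3(BJ)/def2-SVP, in electronic energy, lowers the barrier, counted from the reactant at its lowest located minimum, by 3.2 kcal/mol. For the other solvent, going from the gas phase to a conductor-like polarizable continuum model of toluene at B3LYP-D3(BJ)/def2-SVP, in electronic energy, lowers the barrier, counted from the reactant at its lowest located minimum, by 1.3 kcal/mol, and going from the gas phase to the SMD (solvation model based on density) continuum model of toluene at B3LYP-D3(BJ)/def2-SVP, in electronic energy, lowers the barrier, counted from the reactant at its lowest located minimum, by 1.5 kcal/mol.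

That leaves the end of the path, the allenyl sulfone. The step shows a reaction energy in electronic energy between the minima at the two ends of the path at B3LYP-D3(BJ)/def2-SVP in the gas phase that comes to -1.3 kcal/mol. The path has a reaction energy in electronic energy between the minima at the two ends of the path at ωB97M-V/def2-TZVP//B3LYP-D3(BJ)/def2-SVP in the gas phase that comes to -13.1 kcal/mol.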